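At the reactant end of the path stand two separate molecules, and a sceptic starts with the drawing alone, reactants on the left and product on the right: `COC(=O)[N-:9]/[N+:2](C)=[N:3]/C.c1coc([C:8]#[CH:5])c1>>COC(=O)[N:9]1[N:2](C)[N:3](C)[CH:5]=[C:8]1c1ccco1`. As drawn, from left to right, this step is a 1,3-dipolar cycloaddition of an azimine to an alkyne.

Check the atoms one at a time. In the azimine, N9 carries the ester group and the formal negative charge. N2 carries a methyl group and the formal positive charge. N3 carries the other methyl group and is drawn with a double bond to N2. In the alkyne, C5 is the terminal carbon and keeps its hydrogen, while C8 bears the furan ring.

Now read the right-hand side against the left. Two bonds form: N3-C5 and N9-C8. N3-N2 drops to a single bond. C5-C8 is drawn triple on the left and double on the right. N2 stays bonded to N9, and the formal charges are gone from the drawing. The product holds a five-membered ring. The furan ring and the ester group are drawn unchanged on both sides.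

A drawing gives two ends and no route between them, so the terms of the figures need fixing. For every figure that comes, the level is B3LYP-D3(BJ)/def2-SVP in the gas phase and the energies are given in electronic energy, unless something else is named; a barrier is counted from the complex of the two partners. For the bonds, the charges are IAO charges and the bond orders are of Wiberg's kind, in the IAO basis.

Where do N3 and C5, and N9 and C8, stand near the start of the stretch in which the bonds change? At 3% of the stretch of the path in which the bonds change the electronic energy at B3LYP-D3(BJ)/def2-SVP in the gas phase is 7.5 kcal/mol above the complex of the two partners, with N3-C5 at 2.50 Å (bond order 0.08), N9-C8 at 2.66 Å (0.05).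

Where does the transition state lie? The transition state lies at 37% of the stretch of the path in which the bonds change. Judged by how far the bond changes have come, the transition state is early. The path runs in one stage.

How high is that pass? The calculation gives a barrier in electronic energy above the complex of the two partners at B3LYP-D3(BJ)/def2-SVP in the gas phase that comes to 14.3 kcal/mol. Beside it stands a barrier in electronic energy above the complex of the two partners at ωB97M-V/def2-TZVP//B3LYP-D3(BJ)/def2-SVP in the gas phase that comes to 19.2 kcal/mol.

Do N3-C5 and N9-C8 change together, or does one of the two go ahead? Along the path N3-C5 changes before N9-C8.

At what point does each of these two bonds reach the middle of its change? N3-C5 reaches half of its change at 45% of the stretch of the path in which the bonds change, and N9-C8 reaches half of its change at 67% of that stretch.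

And what of N3, C5, N9 and C8 once the energy is past its peak? At 50% of the stretch of the path in which the bonds change the electronic energy at B3LYP-D3(BJ)/def2-SVP in the gas phase is 10.7 kcal/mol above the complex of the two partners, with N3-C5 at 1.76 Å (bond order 0.69), N9-C8 at 2.25 Å (0.33).

At 50% of that stretch the path is not yet at its end: the energy there lies 60.1 kcal/mol above the minimum at the product end of the path. For the whole step, the calculation arrives at a reaction energy in electronic energy between the minima at the two ends of the path at B3LYP-D3(BJ)/def2-SVP in the gas phase that comes to -49.4 kcal/mol.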